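`C/[N+:2]([O-:6])=[CH:9]/c1cccc(Cl)c1.C[C:4]#[CH:1]>>C[N:2]1[O:6][C:4](C)=[CH:1][C@H:9]1c1cccc(Cl)c1`

`C/[N+:2]([O-:6])=[CH:9]/C1CC1.C[C:4]#[CH:1]>>C[N:2]1[O:6][C:4](C)=[CH:1][C@H:9]1C1CC1`

Taken from left to right as drawn, the one reaction is a 1,3-dipolar cycloaddition of a nitrone to an alkyne and so is the other.

One group is all that separates the two reactions: the 3-chlorophenyl member has a 3-chlorophenyl ring on C9, the cyclopropyl member a cyclopropyl ring on C9. On the left-hand side of each member stand two separate molecules. One is the nitrone, an open chain in which C9 is double-bonded to N2, and N2 carries a methyl group and O6, with a plus charge on N2 and a minus charge on O6. The other is propyne, with a triple bond between C1 and C4 and a methyl group on C4. On the right-hand side of each member stands one molecule, a five-membered ring running N2, O6, C4, C1, C9 and back to N2. Two bonds are new, the same two in both members: C9-C1 forms and O6-C4 forms. C9-N2 drops to a single bond. C1-C4, a triple bond on the left-hand side, is a double bond on the right-hand side. The formal charges on N2 and O6 are gone. The changed group is attached directly to C9 on both sides: on the left-hand side to the carbon double-bonded to N2, on the right-hand side to the ring carbon bonded to N2 and C1. So it sits on an atom whose bonds change, at one end of the new C9-C1 bond.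

The structures of reactants and products were optimised once, at B3LYP-D3(BJ)/def2-SVP, and both levels use them; lower means more negative or less positive, and a lower member is named only where the two differ by more than 1.0 kcal/mol; the four reaction energies are electronic energies, computed for the gas phase; one definition serves both members: right-hand side less left-hand side, taken between the separate, relaxed molecules of the two sides.

At M06-2X/def2-TZVP the 3-chlorophenyl member shows a reaction energy of -44.1 kcal/mol, the cyclopropyl member one of -47.6 kcal/mol: the cyclopropyl member is lower in reaction energy by 3.5 kcal/mol.

At ωB97M-V/def2-TZVP the reaction energy of the 3-chlorophenyl member is -47.7 kcal/mol and that of the cyclopropyl member -50.8 kcal/mol: the cyclopropyl member is lower in reaction energy by 3.1 kcal/mol.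

Run the cyclopropyl member's reaction forwards and the 3-chlorophenyl member's backwards, on paper: the energy of that exchange is the cyclopropyl member's reaction energy less the 3-chlorophenyl member's.

On going from M06-2X/def2-TZVP to ωB97M-V/def2-TZVP the reaction energy of the 3-chlorophenyl member shifts by -3.6 kcal/mol, the one of the cyclopropyl member by -3.2 kcal/mol; that takes the difference from -3.5 kcal/mol to -3.1 kcal/mol: a change of 0.4 kcal/mol.

From 297 reactions of this class 293 pairs were formed and counted: a pair's difference changes by a median of 0.3 kcal/mol, against 2.7 kcal/mol for a reaction energy alone, both as sizes; in eight pairs out of ten the change is 0.6 kcal/mol or less; of 196 pairs with a lower member at M06-2X/def2-TZVP, that member is still the lower at ωB97M-V/def2-TZVP in 183, the other one in none, and the call is too close in 13; that count includes this pair.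

In the case of one more pair from this class, take the difference as it stands at M06-2X/def2-TZVP and use that value at ωB97M-V/def2-TZVP: eight pairs out of ten stay within 0.6 kcal/mol; the lower member stays the lower in 183 of 196 pairs that can be ranked; for a single reaction energy the median shift is 2.7 kcal/mol, two times the difference's 0.3 kcal/mol or more; the accuracy of either level is not what these counts test.

In this pair the difference changes by 0.4 kcal/mol, within the rule's 0.6 kcal/mol; the ranking is the same both times: the cyclopropyl member lies lower at M06-2X/def2-TZVP and at ωB97M-V/def2-TZVP.

How often such an estimate holds was counted on some computed cases of the class; for further cases it may hold less often.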